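What does swapping the bromo group on this diene for a trimethylsilyl group do to its ring closure with a fluorinated aldehyde?

Let us read the drawing before we touch a number. The bromo member is `Br[C:2]([CH:1]=[CH2:6])=[CH2:3].FC[CH:8]=[O:7]>>FC[C@@H:8]1[CH2:3][C:2](Br)=[CH:1][CH2:6][O:7]1`. The diene `[CH2:6]=[CH:1][C:2](=[CH2:3])Br` carries its bromine on C2, and the aldehyde `[O:7]=[CH:8]CF` carries a fluoromethyl group on C8. In the trimethylsilyl member the diene is `[CH2:6]=[CH:1][C:2](=[CH2:3])[Si](C)(C)C`, and the aldehyde is unchanged. Two bonds form, C3-C8 and C6-O7, and these close the six-membered ring of `FC[C@@H:8]1[CH2:3][C:2](Br)=[CH:1][CH2:6][O:7]1`. C2 itself gains no new bond. It sits directly next to C3, and C6 lies at the other end of the diene. The group that varies is therefore beside a reacting atom, and that is the place to keep your eye on.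

Now, what might one guess from the structures alone? The forecaster reasoned that the bromo group would pull density out of the diene and leave C3 a poorer nucleophile toward C8. It expected the trimethylsilyl group to donate into the diene pi system and make the diene more nucleophilic. The forecaster judged that the size of the silyl group would cost something, but it judged that the cost would leave that electronic ordering in place. The forecaster concluded that the trimethylsilyl member would have the lower barrier, and it guessed a size for the gap.

One convention before the energies: unless the sentence names something else, read every energy as electronic energy at ωB97M-V/def2-TZVP on geometries from B3LYP-D3(BJ)/def2-SVP in the gas phase and every barrier as measured from the separated molecules. Now the direction of the effect. The blind forecast that the trimethylsilyl member would have the lower barrier holds: the barrier in electronic energy above the separated molecules at ωB97M-V/def2-TZVP//B3LYP-D3(BJ)/def2-SVP in the gas phase for the trimethylsilyl member, 19.8 kcal/mol, is lower than that for the bromo member, 21.3 kcal/mol. On the size of the gap, the blind forecast of 2.0 kcal/mol for the gap by which the trimethylsilyl member would lie below the other, both barriers taken in electronic energy above the separated molecules at ωB97M-V/def2-TZVP//B3LYP-D3(BJ)/def2-SVP in the gas phase, came out 0.5 kcal/mol too large, which counts as a hit. For the swap on C2, the barrier in electronic energy above the separated molecules at ωB97M-V/def2-TZVP//B3LYP-D3(BJ)/def2-SVP in the gas phase of the trimethylsilyl member lies 1.5 kcal/mol below that of the bromo member.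

Next we go to the two transition states. Bond progress and charges need a definition: bond orders are Wiberg bond orders in the IAO basis and charges are IAO charges, at B3LYP-D3(BJ)/def2-SVP. How far has each of the two forming bonds come, and what charges sit on C6, C8 and O7? The two members are about the same in the share of its change in bond order that C3-C8 has made, the share of its change in bond order that C6-O7 has made, the charge on C6, the charge on C8 and the charge on O7, all at the transition state. And where along the path does each saddle point stand? The transition state is central in both members.

That leaves C3, the atom beside the varied group. The charge on C3 at the transition state of the bromo member, -0.30 e, is more negative than that at the transition state of the trimethylsilyl member, -0.27 e.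

Now look at where the step ends. The reaction energy in electronic energy between the separate, relaxed molecules of the two sides at ωB97M-V/def2-TZVP//B3LYP-D3(BJ)/def2-SVP in the gas phase for the bromo member, -31.0 kcal/mol, and that for the trimethylsilyl member, -32.0 kcal/mol, are about the same.

A final look at the barriers, from the method behind the geometries: the barrier in electronic energy above the separated molecules at B3LYP-D3(BJ)/def2-SVP in the gas phase for the bromo member, 15.1 kcal/mol, is higher than that for the trimethylsilyl member, 12.2 kcal/mol.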